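In `C[n:4]1[n:7][n:5][c:9](-c2ccc(-c3cccc(F)c3)o2)[n:6]1>>C[N-:4][N+:6]#[C:9]c1ccc(-c2cccc(F)c2)o1.[N:7]#[N:5]`, a methyl group sits on N4, and C9 bears a furan ring, attached through a furan carbon next to the ring oxygen. The other carbon next to that oxygen carries a phenyl ring, with a fluorine atom meta to the link between the two rings. The reactant is a tetrazole: a ring of five atoms, four of them nitrogen and one of them carbon. The ring runs N4, N7, N5, C9, N6 and back to N4, placing N4 between N7 and N6, and C9 between N5 and N6. As drawn, the reactant carries no formal charge. The reaction opens this ring at two places: C9-N5 breaks and N4-N7 breaks, and the neighbours N7 and N5 leave as a molecule of dinitrogen, joined by a triple bond. The other product is an open chain in which C9-N6 is drawn as a triple bond, N6 carries a formal positive charge and N4 a formal negative charge.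

A card (the numbers of one class's reactions, counted together) of this reaction's class rests on 48 reactions that we have computed ourselves; each is, as drawn, a loss of dinitrogen from a 2-substituted tetrazole to a nitrile imine; they all start from a 2-methyltetrazole whose position 5 bears a furan-2-yl ring with a group at its own position 5. At ωB97M-V/def2-TZVP//B3LYP-D3(BJ)/def2-SVP in the gas phase, all energies are electronic; a barrier counts from the minimum at the reactant end of the path. Half of the card's barriers lie under 51.4 kcal/mol, half over it; the middle eight tenths reach from 50.6 kcal/mol to 52.1 kcal/mol. Tried on its own members, each left out in turn, the median of the others misses the calculated barrier by 0.5 kcal/mol on the mean; 100% of these estimates lie within two kcal/mol. The estimate for this reaction is 51.4 kcal/mol: the median of the members beside it. Computed for this reaction itself, the barrier is 51.6 kcal/mol. Against the card's middle eight tenths this barrier lies inside the span. Estimate and calculation lie 0.2 kcal/mol apart, the estimate too low; on the mean the card errs by 0.5 kcal/mol, so this miss is the smaller. At the saddle point, C9-N5: between 1.80 Å and 1.81 Å in eight of ten of the card's reactions, 1.81 Å by the card's estimate, 1.81 Å in the calculation; N4-N7: between 2.07 Å and 2.13 Å in eight of ten of the card's reactions, 2.10 Å by the card's estimate, 2.10 Å in the calculation.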